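`CC(C)[C-:5]([N+:1]#[C:9]C)[CH:7]=[C:2](C)[CH3:8]`

H8-C9 has to be made and H8-C8 has to be broken in `CC(C)[C-:5]([N+:1]#[C:9]C)[CH:7]=[C:2](C)[CH3:8]>>CC(C)[C:5](/[N:1]=[CH:9]/C)=[CH:7]/[C:2](C)=[CH2:8]`. As drawn, from left to right, this step is a [1,6] shift of hydrogen from a methyl group, cis to the dipole on the far carbon of the vinyl group, to the nitrile carbon of a C-vinyl nitrile ylide, giving a 2-azatriene. The left side is one open-chain molecule with two formal charges on neighbouring atoms, plus on N1 and minus on C5. A triple bond joins N1 to the nitrile carbon C9, which carries a methyl group and, on this side, no hydrogen. An isopropyl group is the substituent on C5. C8 is a methyl carbon on C2 and holds H8 as one of its three hydrogens. The right side is likewise one molecule, now with no formal charge on any atom. The atoms are the same on both sides, with H8 the one atom that changes its partner. C9 carries the former H8 beside its methyl group, and the triple bond to N1 has become a double bond. C8 is a methylene end with two hydrogens, and C8-C2 rises to a double bond. C2-C7 drops to a single bond, and C7-C5 rises to a double bond. The three double bonds of the product stand in one chain, with N1 as its second atom and a single bond between each double bond and the next. Everything here is at B3LYP-D3(BJ)/def2-SVP in the gas phase, the geometries and harmonic frequencies too; both reaction energies are differences between the reactant and the product, each at its lowest located minimum, product side less reactant side; in this class one molecule becomes another; ideal gases, 1 atm for each species, 298.15 K: so the free energies are defined; the entropy term is the step's change of entropy times minus the temperature, and entropy that is lost gives that term a plus sign. This step's reaction energy: -21.4 kcal/mol in electronic energy, -18.9 kcal/mol in free energy; the correction is +2.5 kcal/mol. The entropy term, taken alone, is +1.8 kcal/mol: the number of molecules does not change, so translation stays and most of rotation too; the rest of the correction, +0.7 kcal/mol, is zero-point energy and thermal enthalpy. Across all classes, over 17,607 computed steps in which one molecule becomes another (none larger than 26 non-hydrogen atoms), +0.1 kcal/mol is the median correction, and from -1.6 kcal/mol to +3.1 kcal/mol lie four in five; without a class to go by, the rule by the count of molecules gives the estimate: the electronic reaction energy itself, with a margin of 3.0 kcal/mol. In this one class 166 steps are counted: median correction +2.2 kcal/mol, four fifths of them between +1.3 kcal/mol and +3.2 kcal/mol; this step lies inside that range. The class's rule gives a further step's reaction energy in free energy as its electronic reaction energy plus 2.2 kcal/mol, and its margin is 1.0 kcal/mol, which is that range's greatest distance from the median and holds at least four in five of the counted corrections; the two margins come from how far the corrections scatter; the error of the level itself is in neither. Worked on this step, the rule by the count of molecules keeps -21.4 kcal/mol; the calculation has -18.9 kcal/mol; the two lie 2.5 kcal/mol apart, inside the count's margin of 3.0 kcal/mol. The class's rule yields -21.4 kcal/mol plus 2.2 kcal/mol, that is -19.2 kcal/mol, and leaves 0.3 kcal/mol to the computed -18.9 kcal/mol: inside the class's margin of 1.0 kcal/mol; of the two the class's rule lands nearer.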